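Start with what the forecaster could see: the structures, the bonds that change, the level, the medium and what was asked. What could it not see? Any number of the calculation. You get the same drawing, so read it with me: `C[C:3](=[O:4])[C:10](c1cccnc1)=[C:2]=[O:7].CO[C:9]#[CH:1]>>CO[c:9]1[o:4][c:3](C)[c:10](-c2cccnc2)[c:2](=[O:7])[cH:1]1`.

As drawn, from left to right, this step is a [4+2] cycloaddition of an alpha-oxoketene with an alkyne to a 4H-pyran-4-one.

Partner A is `C[C:3](=[O:4])[C:10](=[C:2]=[O:7])c1cccnc1`, which bears C2, C3, O4, O7 and C10, and partner B is `[CH:1]#[C:9]OC`, which bears C1 and C9.

Now go through the labels. In partner A, C2 is the ketene carbon, double-bonded to O7 and to C10. C10 also bears the pyridine ring and C3, the acetyl carbon, and C3 is double-bonded to O4. In partner B, C1 is the terminal alkyne carbon with its hydrogen, and C9 bears the methoxy group. Two bonds form, O4-C9 and C2-C1. The product is a six-membered ring with one oxygen in it.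

Which end should bond first? The forecaster reasoned that C2 would be the electrophilic site of partner A. It thought the acetyl group and the pyridine ring would withdraw density from that site. The forecaster assumed the methoxy group would push density to C1 and leave C9 able to tolerate positive charge. It expected C1 to attack C2 and O4 to close onto C9 afterwards. From this one would expect C2-C1 to be short at the saddle point and O4-C9 to be long, and the forecaster guessed a distance for each. What about the height of the climb? The forecaster argued that the barrier should be low because the electronic pairing looked good and the step looked strongly exothermic. It guessed a value for that barrier. The forecaster concluded that the transition state should be early and reactant-like.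

Now you can open the calculation, beginning with the geometry. Where must the two new bonds end up? The path ends with C2-C1 at 1.45 Å at the product end of the path and O4-C9 at 1.34 Å. Between the two ends lies a saddle point with a single imaginary frequency of 244i cm-1, and the path runs in one stage.

What are the distances at that saddle point? Take the carbon end of the new ring, where the optimised structure has C2-C1 at 2.13 Å at the transition state. The forecast of 2.15 Å for C2-C1 was 0.02 Å too long, which counts as a hit. Turn now to the oxygen end, which comes with O4-C9 at 2.63 Å. The forecast of 2.70 Å for O4-C9 was 0.07 Å too long, which counts as a hit.

Distances are one measure, and the bonding itself is another. Charges are IAO charges and bond orders are Wiberg bond orders in the IAO basis, at B3LYP-D3(BJ)/def2-SVP. The two new bonds appear with a bond order of 0.29 for C2-C1 at the transition state and a bond order of 0.02 for O4-C9. How far have they come? C2-C1 has covered 26% of the way to its product bond order, and O4-C9 has covered 2% of the way to its product bond order. On average the two forming bonds stand at 14% of their change in bond order. The blind forecast that the transition state would be early holds: the transition state is early.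

What about the sequence along the path? Along the path C2-C1 changes before O4-C9. You can see the same two bonds in the motion of the saddle point: C2-C1 makes up 95% of the stretching of the two forming bonds in the imaginary mode, and O4-C9 makes up 5% of the stretching of the two forming bonds in the imaginary mode.

Now for the energies. What does it cost to reach this geometry? Barriers are counted from the separated molecules; unless something else is named they are given in electronic energy, in the gas phase, at ωB97M-V/def2-TZVP//B3LYP-D3(BJ)/def2-SVP. Look first at how the cost divides between the two partners and their contact. The 18.2 kcal/mol of electronic energy to distort partner A, the 4.8 kcal/mol of electronic energy to distort partner B and the electronic interaction energy of -17.4 kcal/mol between them add up to the barrier of 5.6 kcal/mol in electronic energy above the separated molecules at B3LYP-D3(BJ)/def2-SVP in the gas phase.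

And the step as a whole, from one side of the arrow to the other? The calculation arrives at a reaction energy of -73.0 kcal/mol in electronic energy between the separate, relaxed molecules of the two sides at ωB97M-V/def2-TZVP//B3LYP-D3(BJ)/def2-SVP in the gas phase.

One question remains for you: how high is the barrier across the methods? The barrier in electronic energy above the separated molecules in the gas phase, always with the saddle point and the minima on both sides as optimised at B3LYP-D3(BJ)/def2-SVP, comes to 5.6 kcal/mol at B3LYP-D3(BJ)/def2-SVP, 10.3 kcal/mol at B3LYP/6-31G(d), 8.4 kcal/mol at B3LYP-D3(BJ)/def2-TZVP, 10.2 kcal/mol at M06-2X/6-311+G(d,p) and 11.0 kcal/mol at ωB97M-V/def2-TZVP. The blind forecast of 10.0 kcal/mol for the barrier in electronic energy above the separated molecules at ωB97M-V/def2-TZVP//B3LYP-D3(BJ)/def2-SVP in the gas phase was 1.0 kcal/mol too low, which counts as a hit.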